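`CC(C)OC[C:2]#[CH:4].C[S:1][OH:6]`

Bonds to make, bonds to break: what becomes of C4-H6, C2-S1 and O6-H6 in `CC(C)OC[C:2]#[CH:4].C[S:1][OH:6]>>CC(C)OC[C:2](=[CH2:4])[S@@:1](C)=[O:6]`? The step drawn here, read from left to right, is a syn addition of a sulfenic acid to an alkyne over five centres, giving the vinyl sulfoxide. What are the two molecules? On the left stands an alkyne with its triple bond at the end of the chain: C4 carries one hydrogen, and C2 carries a methylene group whose oxygen leads on to an isopropyl group. Its partner is the sulfenic acid, with a methyl group and O6 on S1, and H6 on O6. Where does H6 go? It passes from O6 to C4: O6-H6 breaks and C4-H6 forms. S1 bonds to the inner alkyne carbon, and C2-S1 is the new carbon-sulfur bond. C4 becomes a methylene end with two hydrogens, the former H6 among them. And C4-C2? Drawn triple in the alkyne, it is drawn double in the product. What is S1 in the product? It bears the methyl group, C2 and a double bond to O6, and the drawing gives it one definite configuration. Barriers are told in electronic energy, at B3LYP-D3(BJ)/def2-SVP; each barrier stands above the separated molecules; every structure stays as optimised in the gas phase; a solvent model changes the energy alone. This step's barrier is 2.7 kcal/mol in the gas phase and 6.4 kcal/mol in a conductor-like polarizable continuum model of acetonitrile: the change of medium shifts the barrier by +3.7 kcal/mol. Taking the 338 counted steps of the class together, the median of the shifts is +3.0 kcal/mol, and +2.3 kcal/mol to +3.7 kcal/mol is the span of eight in ten; this step, itself counted, lies at the upper edge of that span. As for a further step of this class, the barrier in the gas phase plus 3.0 kcal/mol serves as the estimate of the one in the conductor-like model of acetonitrile, plus or minus 0.7 kcal/mol (so far does the span reach from its median); such a margin leaves the continuum model's own error aside. Worked through for this step, 2.7 kcal/mol plus 3.0 kcal/mol equals 5.7 kcal/mol; computed in the conductor-like model of acetonitrile, the barrier is 6.4 kcal/mol, a distance of 0.7 kcal/mol, inside the margin; with nothing added the gap would be 3.7 kcal/mol.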